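This case concerns one step, drawn as `CC[C@@:3]1(c2ccc(C(C)=O)cc2)[CH2:4][C:2](=O)[O:1]1>>CC[C:3](c1ccc(C(C)=O)cc1)=[CH2:4].O=[C:2]=[O:1]`. The reactant is a four-membered lactone whose ring is made of C3, C4, C2 and O1. C3 is the substituted ring carbon: it bears an ethyl group and a phenyl ring, and that phenyl ring carries an acetyl group at the position opposite its link to C3. With O1 and C4 as its remaining neighbours, C3 has four different groups and is a stereocentre as drawn. Next to it stands C4, a methylene carbon with two hydrogens and no other substituent. C4 joins C3 to C2, the carbonyl carbon of the lactone, which holds its exocyclic oxygen and is tied through O1 back to C3. O1 is thus the ester oxygen, bonded to the carbonyl carbon on one side and to the substituted carbon on the other.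

Going round the ring, C4-C2 and C3-O1 lie opposite each other. Both of these bonds break in the step, and the ring opens into two fragments. One fragment is O1 and C2 with the exocyclic oxygen, and O1-C2 rises to a double bond, which gives carbon dioxide. The other fragment holds C3 and C4, and C4-C3 rises to a double bond, which gives an alkene with a terminal methylene at C4 and the ethyl and acetylphenyl groups on C3. C3 then has three neighbours, and the stereocentre is gone. Each of the two double bonds stands on a pair of atoms already bonded in the reactant. The ethyl group, the phenyl ring and the acetyl group keep all their bonds.

The drawing fixes the two ends of the step. How high is the saddle point between them?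

Energies are electronic, at B3LYP-D3(BJ)/def2-SVP; the barrier is counted from the minimum at the reactant end of the path; each number in a solvent rests on single points at the gas-phase geometries and is set against the gas phase; 0.5 kcal/mol or less counts as about the same. For this loss of carbon dioxide from the ring, the calculation finds a barrier of 28.7 kcal/mol in the gas phase. Acetonitrile lowers the barrier by 5.3 kcal/mol in the conductor-like model and lowers it by 4.6 kcal/mol in SMD. Toluene lowers the barrier by 2.7 kcal/mol in the conductor-like model and lowers it by 2.2 kcal/mol in SMD. Of the two solvents in the conductor-like model, acetonitrile gives the lower barrier, by 2.6 kcal/mol. By charge is meant the IAO charge. The labelled atoms are, as drawn, the four ring atoms C3, C4, C2 and O1: C4-C2 and C3-O1 break at them, and C4-C3 and O1-C2 rise to double bonds. At the transition state the labelled atoms bear 0.25 e more charge, signs aside, than at the reactant end of the path. In every 100 steps computed alike whose labelled atoms bear over 0.10 e more charge, signs aside, at the transition state, acetonitrile in the conductor-like model lowers the barrier in 64, raises it in 16 and leaves it about the same in 20: this step belongs to the 64 with the lower barrier; in SMD acetonitrile lowers this step's barrier. With the geometries unchanged, a better level, ωB97M-V/def2-TZVP, gives this step a gas-phase barrier of 36.0 kcal/mol.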